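`C[C:4](=[O:7])/[CH:8]=[CH:9]\[O:2][C:3](=O)c1cccc(Cl)c1>>C/[C:4]([O:7][C:3](=O)c1cccc(Cl)c1)=[CH:8]/[CH:9]=[O:2]`

`C[C:4](=[O:7])/[CH:8]=[CH:9]\[O:2][CH:3]=O>>C/[C:4]([O:7][CH:3]=O)=[CH:8]/[CH:9]=[O:2]`

One class holds both reactions shown: taken from left to right as drawn, either one is a 1,5-shift of an acyl group between the two oxygens of an enol ester of a 1,3-dicarbonyl compound.

The single change between the two reactions is the group on C3: the 3-chlorophenyl member carries a 3-chlorophenyl ring there, the hydrogen member a hydrogen atom. On the left-hand side of each reaction stands an enol ester that also holds a methyl ketone. C4 bears the methyl group and is double-bonded to O7; C4 is attached to C8, C8 is double-bonded to C9, C9 carries O2, and O2 is bonded to the acyl carbon C3. The right-hand side holds an isomer of that ester, in which O7 carries C3, C4 is double-bonded to C8, and C9 is an aldehyde carbon double-bonded to O2.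

In both reactions O7-C3 forms and O2-C3 breaks. C4-C8 rises to a double bond and C9-O2 rises to a double bond; O7-C4 drops to a single bond and C8-C9 drops to a single bond.

The changed group stands directly on C3, an atom whose bonds change, on both sides of each reaction: on the left-hand side C3 links it to O2, on the right-hand side to O7. In the 3-chlorophenyl member the chlorine stands further off, on the ring carbon two ring bonds from the carbon attached to C3.

The reaction energies compared are electronic ones, for the gas phase; one definition serves both members: right-hand side less left-hand side, taken between the reactant and the product, each at its lowest located minimum; which member has the lower, that is the more negative, reaction energy is said only for differences above 1.0 kcal/mol; the same structures, those optimised at B3LYP-D3(BJ)/def2-SVP, are used at both levels.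

At M06-2X/def2-TZVP, 5.3 kcal/mol is computed as the reaction energy of the 3-chlorophenyl member, 2.8 kcal/mol as that of the hydrogen member: the hydrogen member is lower in reaction energy by 2.5 kcal/mol.

For the reaction energy at ωB97M-V/def2-TZVP the calculation returns 5.5 kcal/mol for the 3-chlorophenyl member and 2.7 kcal/mol for the hydrogen member: a difference of 2.8 kcal/mol, and the hydrogen member lies lower.

The hydrogen member's reaction energy less the 3-chlorophenyl member's equals the energy of an exchange on paper, in which the hydrogen member's reaction runs forwards and the 3-chlorophenyl member's backwards.

On going from M06-2X/def2-TZVP to ωB97M-V/def2-TZVP the reaction energy of the 3-chlorophenyl member shifts by +0.2 kcal/mol, the one of the hydrogen member by -0.1 kcal/mol; the difference between the two changes by 0.3 kcal/mol, from -2.5 kcal/mol to -2.8 kcal/mol.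

Within the class (310 counted pairs from 234 reactions), a reaction energy shifts by 0.1 kcal/mol in the median, a difference by 0.2 kcal/mol (sizes only); eight in ten differences change by 0.3 kcal/mol at most; a lower member can be named at M06-2X/def2-TZVP in 93 pairs: at ωB97M-V/def2-TZVP the same member is lower in 84, the other in none, and the call is too close in 9; this pair is part of that count.

In the case of one more pair from this class, take the difference as it stands at M06-2X/def2-TZVP and use that value at ωB97M-V/def2-TZVP: eight pairs out of ten stay within 0.3 kcal/mol; in 84 of the 93 ranked pairs the lower member stays the same; single reaction energies are shifted no more than differences in this class: 0.1 kcal/mol against 0.2 kcal/mol in the median; the 0.3 kcal/mol reflects how the differences scatter, not how accurate either level is.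

Carried over unchanged, this pair's difference would be off by 0.3 kcal/mol, within the 0.3 kcal/mol allowed; at M06-2X/def2-TZVP as at ωB97M-V/def2-TZVP, the lower reaction energy belongs to the hydrogen member.

How often such an estimate holds was counted on some computed cases of the class; for further cases it may hold less often.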